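Notes for later on this step. At the reactant end of the path stand two separate molecules, `O=C[C:6](C=O)=[S+:8][O-:9]` and `COC(=O)[C:5]#[C:2]C(F)(F)F`, with no bond between them. In the first, C6 carries two aldehyde groups and is drawn with a double bond to S8; S8 carries O9, with the positive formal charge on S8 and the negative one on O9. In the second, C5 and C2 are joined by a triple bond; C5 carries the ester group and C2 the trifluoromethyl group. Written out, left to right, the whole thing is `O=C[C:6](C=O)=[S+:8][O-:9].COC(=O)[C:5]#[C:2]C(F)(F)F>>COC(=O)[C:5]1=[C:2](C(F)(F)F)[C:6](C=O)(C=O)[S:8][O:9]1`.

As drawn, from left to right, this step is a 1,3-dipolar cycloaddition of a sulfine (a thiocarbonyl oxide) to an alkyne.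

Two bonds form as drawn: C6-C2 and O9-C5. Those two links close a ring of five atoms, running C6, S8, O9, C5, C2. C6-S8 drops to a single bond, and C2-C5 is drawn double on the right, where it was triple on the left. The ester group stays on C5, the trifluoromethyl group on C2, both aldehyde groups on C6, and the drawn product carries no formal charges.

Ahead of any number, the conventions for these notes. Here the level is B3LYP-D3(BJ)/def2-SVP in the gas phase, energies are told in electronic energy and a barrier is measured from the complex of the two partners, save where something else is named. By bond order is meant the Wiberg bond order in the IAO basis, by charge the IAO charge.

Now to walk it from the reactant end. The path has a single stage. Where on that path does the transition state lie? The transition state comes at 37% of the stretch of the path in which the bonds change. And how far have C6-C2 and O9-C5 come there, by bond order? The two forming bonds have made 31% of their change in bond order at the transition state, on average: by that measure (under 40% early, over 60% late) it is early; where it lies on the way, in per cent of the stretch, is another measure. The pairs to watch at that point are C6 with C2 and O9 with C5. 37% into the stretch of the path in which the bonds change, the electronic energy at B3LYP-D3(BJ)/def2-SVP in the gas phase stands at 18.5 kcal/mol above the complex of the two partners; C6-C2 is 2.19 Å long (bond order 0.33), O9-C5 is 2.11 Å long (0.31). How high is the climb to that transition state? The calculation gives a barrier of 18.5 kcal/mol in electronic energy above the complex of the two partners at B3LYP-D3(BJ)/def2-SVP in the gas phase. Beside it stands a barrier of 25.1 kcal/mol in electronic energy above the complex of the two partners at ωB97M-V/def2-TZVP//B3LYP-D3(BJ)/def2-SVP in the gas phase.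

Next look at the same pairs again, C6 with C2 and O9 with C5, now with the ring of the drawn product in mind. 97% into the stretch of the path in which the bonds change, the electronic energy at B3LYP-D3(BJ)/def2-SVP in the gas phase stands at 32.6 kcal/mol below the complex of the two partners; C6-C2 is 1.56 Å long (bond order 0.94), O9-C5 is 1.37 Å long (1.06). The path goes on beyond the point at 97% of that stretch: the energy there is still 18.9 kcal/mol above the minimum at the product end of the path. For the step as a whole, the calculation finds a reaction energy of -51.5 kcal/mol in electronic energy between the minima at the two ends of the path at B3LYP-D3(BJ)/def2-SVP in the gas phase. The def2-SVP basis is too small for the bonds of oxidised sulfur. With the geometries unchanged, a better level, ωB97M-V/def2-TZVP, gives this step a reaction energy of -46.6 kcal/mol.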